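The forecaster saw the structures, the bonds that change and what was asked, and it saw no number of the calculation. The step as drawn is `Nc1n[nH]c2[n:6]cc(C)c(c12)-c1ccccc1.[Br:2][CH2:8]C=C>>c1(C)c(c2c(n[nH]c2[n+:6](c1)[CH2:8]C=C)N)-c1ccccc1.[Br-:2]`. The change drawn is a halide displacement at carbon by a pyridine-type nitrogen. In the substrate, N6 belongs to a six-membered ring that also carries the methyl and phenyl groups and is fused to a five-membered ring bearing the amino group. In the allyl bromide, C8 bears Br2 and a vinyl group. Between the two sides N6-C8 forms and C8-Br2 breaks, and the product carries a formal positive charge on N6 beside a bromide ion.

The forecaster reasoned that N6 would use its in-plane lone pair to attack C8 opposite the carbon-bromine bond. It reasoned that separating charge would be costly. The forecaster thought that bromide would leave readily and that the vinyl group would stabilize C8 at the saddle point. The forecaster expected the ring substituents to make N6 more nucleophilic. It reasoned that bringing two molecules into one transition state would add a free-energy cost to the electronic barrier. It expected considerable stretching of C8-Br2 and a well-developed N6-C8 contact. The forecaster assumed that allylic stabilization would keep the transition state open.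

Now for the calculation. The source of the geometries and energies is a neural network potential named OrbMol v2. Gas-phase free energy (low modes treated after Grimme, 298 K, 1 atm) is meant, measured from the separated molecules, if nothing else is said. This step has a barrier of 39.9 kcal/mol. The blind guess of 27.0 kcal/mol for the barrier was 12.9 kcal/mol too low. The path was followed from a single starting conformer.

The next question is the geometry of the two changing bonds. The calculation gives C8-Br2 measuring 1.96 Å in the path's first minimum and N6-C8 measuring 1.49 Å at the product end. The three atoms of the displacement are arranged with N6-C8-Br2 at 162° in the transition structure. Bond orders (Wiberg) and charges come from GFN2-xTB. The two changing bonds appear as N6-C8 with a bond order of 0.37 at the saddle and C8-Br2 with a bond order of 0.43. Between the two molecules, the substrate has given up charge at the transition state, and the allyl bromide has taken up charge at the transition state.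

The optimised structure of the saddle point has C8-Br2 measuring 2.57 Å at the saddle point. The forecast of 2.50 Å for C8-Br2 lay 0.07 Å too short. The forming contact comes with an N6-C8 distance of 1.94 Å at the saddle. The forecast of 2.05 Å for N6-C8 lay 0.11 Å too long. The potential was trained to match ωB97M-V with def2-TZVPD.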